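How high is the barrier of this ring closure, and how far does that figure depend on the kind of calculation?

Start with the drawing and the groups that sit on it: `C[C:5]#[N+:1][CH-:9]/[C:7](C(F)(F)F)=[N:6]/C>>C[c:5]1[n:1][cH:9][c:7](C(F)(F)F)[n:6]1C`.

The step drawn here, read from left to right, is a ring closure of a C-imidoyl nitrile ylide to an imidazole.

Take the reacting atoms one by one along the chain, which runs C5, N1, C9, C7, N6. C5 carries a methyl group and is joined to N1 by a triple bond. N1 bears the formal positive charge and has nothing on it beyond its links to C5 and C9. C9 bears the formal negative charge and one hydrogen. C7 is joined to C9 by a single bond and carries the trifluoromethyl group. C7 is also joined to N6 by a double bond, and N6 carries the second methyl group.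

Now look at what has to change. The new bond is C5-N6, between the carbon of the triple bond and the nitrogen of the double bond, and it joins the two ends of the chain. One bond forms in this step, and none breaks. C5-N1 drops from a triple to a double bond. C7-N6 drops to a single bond. C9-C7 rises to a double bond.

The product is a neutral five-membered ring holding two nitrogens. N1 is a bare ring nitrogen between C5 and C9, and N6 stands between C5 and C7 and carries its methyl group.

Both barriers are electronic energies in the gas phase, counted from the reactant at its lowest located minimum, on geometries from B3LYP-D3(BJ)/def2-SVP.

The barrier of this step: 2.1 kcal/mol at M06-2X/def2-TZVP; 0.7 kcal/mol at ωB97M-V/def2-TZVP; the move, -1.4 kcal/mol.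

Among the 42 steps of its class computed alike the median move is -1.4 kcal/mol; between -1.8 kcal/mol and +0.9 kcal/mol lie eight of ten: this step lies inside that span.

What to allow for on a next step of this class computed alike: 2.3 kcal/mol around the barrier at M06-2X/def2-TZVP with the class's median added, as in eight of ten or more of these steps.

On this step itself 2.1 kcal/mol with the median added gives 0.7 kcal/mol, 0.0 kcal/mol from the 0.7 kcal/mol at ωB97M-V/def2-TZVP: within that allowance; taken as it is, the barrier at M06-2X/def2-TZVP misses that at ωB97M-V/def2-TZVP by 1.4 kcal/mol; this step is one of the 42 steps counted.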